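Exam question: what barrier does the step `CO[C:8](=[CH2:2])[N-:9][N+:7]#[C:1]c1ccc(C(F)(F)F)cc1>>CO[C:8]1=[N:9][N:7]=[C:1](c2ccc(C(F)(F)F)cc2)[CH2:2]1` have at each of four levels of theory, and how far does each value lie from the value at the level on which the structures were optimised?

C8 carries a methoxy group and the methylene end C2, and it is bonded to N9, which holds the formal negative charge. N7 holds the formal positive charge and is triply bonded to C1, and C1 bears a phenyl ring with a trifluoromethyl group in the para position. Read along the chain, C2, C8, N9, N7 and C1 are five atoms in a row, so a bond between the two ends closes a five-membered ring. C1-C2 forms as the new bond. C8-C2 drops to a single bond and N9-C8 rises to a double bond, while C1-N7 is drawn triple on the left and double on the right. The product is drawn with no formal charges, and the methoxy group stays on C8. The step drawn here, read from left to right, is a 1,5-electrocyclisation of an N-vinyl nitrile imine.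

The saddle point and the minima on both sides were optimised at B3LYP-D3(BJ)/def2-SVP, and every other level is a single point on those structures. How high is the saddle point above the reactant on the level of the optimisation? What value comes out with the dispersion term left out, what value with another basis set, and what value with another functional and another basis set? How far does each of these lie from the reference?

The level is B3LYP-D3(BJ)/def2-SVP in the gas phase, the energies are given in electronic energy and a barrier is counted from the reactant at its lowest located minimum, unless something else is named. For the optimised structures themselves, the calculation gives a barrier of 13.6 kcal/mol at B3LYP-D3(BJ)/def2-SVP in the gas phase, in electronic energy, above the reactant at its lowest located minimum. The first single point leaves out the dispersion term and yields a barrier of 15.3 kcal/mol at B3LYP/def2-SVP//B3LYP-D3(BJ)/def2-SVP in the gas phase, in electronic energy, above the reactant at its lowest located minimum. The second keeps that term, changes the basis set and yields a barrier of 10.9 kcal/mol at B3LYP-D3(BJ)/6-31G(d)//B3LYP-D3(BJ)/def2-SVP in the gas phase, in electronic energy, above the reactant at its lowest located minimum. The third changes functional and basis set at once, with a barrier of 12.8 kcal/mol at PBE0-D3(BJ)/def2-TZVP//B3LYP-D3(BJ)/def2-SVP in the gas phase, in electronic energy, above the reactant at its lowest located minimum as its result.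

Now the reaction energies, from the open chain on the left to the ring on the right. The optimised structures come with a -46.4 kcal/mol reaction energy at B3LYP-D3(BJ)/def2-SVP in the gas phase, in electronic energy, between the reactant and the product, each at its lowest located minimum. For the single point that leaves out the dispersion term, the step has a -44.5 kcal/mol reaction energy at B3LYP/def2-SVP//B3LYP-D3(BJ)/def2-SVP in the gas phase, in electronic energy, between the reactant and the product, each at its lowest located minimum. The single point on the second basis set yields a -51.3 kcal/mol reaction energy at B3LYP-D3(BJ)/6-31G(d)//B3LYP-D3(BJ)/def2-SVP in the gas phase, in electronic energy, between the reactant and the product, each at its lowest located minimum. The single point on the second functional and third basis set yields a -52.4 kcal/mol reaction energy at PBE0-D3(BJ)/def2-TZVP//B3LYP-D3(BJ)/def2-SVP in the gas phase, in electronic energy, between the reactant and the product, each at its lowest located minimum.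

That leaves the second half of the question, the barriers against the reference, in the same order. For the dispersion term, at B3LYP-D3(BJ)/def2-SVP, in electronic energy, the D3(BJ) dispersion term lowers the barrier, counted from the reactant at its lowest located minimum, by 1.7 kcal/mol. Next comes the change of basis set: with B3LYP-D3(BJ)/def2-SVP as the reference, B3LYP-D3(BJ)/6-31G(d)//B3LYP-D3(BJ)/def2-SVP gives a barrier, counted from the reactant at its lowest located minimum, that is 2.7 kcal/mol lower, in electronic energy in the gas phase. The change of functional and basis set stands at the end: with B3LYP-D3(BJ)/def2-SVP as the reference, PBE0-D3(BJ)/def2-TZVP//B3LYP-D3(BJ)/def2-SVP moves the barrier, counted from the reactant at its lowest located minimum, by no more than 0.8 kcal/mol, in electronic energy in the gas phase: the two values count as about the same.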